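Which bonds have to be made in this step, and which broken, atom by atom? Read them off the labelled reaction: `N#CC[N:2]=[N+:9]=[N-:6].CO/[CH:1]=[CH:8]\C>>CO[C@H:1]1[N:6]=[N:9][N:2](CC#N)[C@H:8]1C`. The step drawn here, read from left to right, is a 1,3-dipolar cycloaddition of an azide to an alkene. Two bonds form, N2-C8 and N6-C1. What happens to the bonds already there? As drawn, none breaks: N2-N9 drops to a single bond, C8-C1 drops to a single bond, and N9-N6 is drawn double on both sides.

What are the two molecules? One is an organic azide, a chain of three nitrogens. N2 carries the substituent, a methylene group bearing a cyano group; N9 is the middle nitrogen, with a formal positive charge; N6 is the free end, with a formal negative charge. The other is an alkene. C1 carries a methoxy group and one hydrogen; C8 carries a methyl group and one hydrogen. The methoxy and methyl groups are drawn cis across C1-C8.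

Which end of the azide meets which end of the alkene? The labels tell you: the substituted nitrogen N2 bonds to the methyl-bearing C8, and the free end N6 bonds to the methoxy-bearing C1. At the saddle point the reacting atoms C1, C8, N2, N9 and N6 form a ring of five atoms.

And the product? It has a new five-membered ring of two carbons and three nitrogens. N2 now bears three single bonds, to N9, C8 and the methylene group, while N6 is joined to C1 and stays double-bonded to N9. N9 and N6 carry no formal charge. C1 and C8 are now stereocentres of the ring, bearing the methoxy and methyl groups.

Barriers from the separated molecules, in electronic energy, in the gas phase, on geometries optimised at B3LYP-D3(BJ)/def2-SVP. The barrier of this step: 20.1 kcal/mol at B3LYP/def2-SVP; 12.5 kcal/mol at B3LYP-D3(BJ)/def2-SVP; the move, -7.6 kcal/mol. Its class, 443 steps computed alike, has a median of -7.8 kcal/mol for that change, with eight of ten from -9.4 kcal/mol to -6.3 kcal/mol: this step lies inside that span. Add the class's median to a barrier at B3LYP/def2-SVP: in eight of ten or more of these steps the sum lay within 1.6 kcal/mol of the barrier at B3LYP-D3(BJ)/def2-SVP; on a next step of the class allow for as much. For this step the sum is 12.3 kcal/mol and the barrier at B3LYP-D3(BJ)/def2-SVP 12.5 kcal/mol: 0.2 kcal/mol apart, within the allowance.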